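Read from the left of `C[C@@H](O)[C@@H]1[O:5][CH2:1][CH2:4]1>>C[C@@H](O)[C@H]([O+:5]=[CH-:1])[CH3:4]`, a carbon bearing a methyl group and a hydroxyl group stands next to the reacting atoms. It is attached to the one unlabelled ring carbon, which is bonded to both O5 and C4. The ring has four members: that substituted carbon, O5, C1 and C4. A class means here the same pattern of bonds that form, break or change their order, between the same elements; its members are steps of two public data sets, computed anew.

What do the named atoms bear in the reactant? C1 is a methylene carbon bonded to O5 and C4, and H1 is one of its two hydrogens. C4 is a methylene carbon too, bonded to C1 and to the substituted ring carbon. O5 is the ring oxygen, bonded to C1 and to the substituted ring carbon. The reactant is drawn with no formal charges.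

Which bonds change? One bond forms, C4-H1. Two bonds break, C1-H1 and C4-C1. C1-O5 rises to a double bond. The hydrogen H1 thus passes from C1 to the neighbouring C4, and the ring opens in the same step.

What stays as it was? The substituted carbon keeps its bonds to O5 and to C4, and the side chain with its hydroxyl and methyl groups is drawn alike on both sides.

What is new in the product? The ring is gone, and C4, with three hydrogens, is a methyl group. C1 bears one hydrogen and a formal negative charge, and O5 bears a formal positive charge.

On geometries from B3LYP-D3(BJ)/def2-SVP throughout: electronic energies in the gas phase, with barriers from the minimum at the reactant end of the path. At B3LYP/def2-SVP this step's barrier is 86.3 kcal/mol, at B3LYP-D3(BJ)/def2-SVP 85.9 kcal/mol: a move by -0.4 kcal/mol. The 223 steps of its class computed alike show -0.3 kcal/mol in the median for that change, eight of ten between -0.6 kcal/mol and +0.2 kcal/mol: this step lies inside that span. A small median move, -0.3 kcal/mol: what counts on a next step of this class computed alike is the allowance, 0.5 kcal/mol around the barrier at B3LYP/def2-SVP with the median added: it held in eight of ten or more of these steps. For this step the sum is 86.0 kcal/mol and the barrier at B3LYP-D3(BJ)/def2-SVP 85.9 kcal/mol: 0.1 kcal/mol apart, within the allowance; with nothing added the two barriers lie 0.4 kcal/mol apart; this step is itself among the 223 steps counted.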